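Which groups sit on the reacting atoms? In the alkyne `CC(C)(c1ccc(Br)cc1)[C:9]#[CH:8]` the triple bond runs between C8 and C9. C8 is the terminal carbon and carries one hydrogen. C9 carries a quaternary carbon, which bears two methyl groups and a phenyl ring with a bromine para to the point of attachment.

What does the partner bring? In `Cl[B:3](Cl)[Cl:1]` the boron atom B3 carries three chlorine atoms and has no other neighbour. One of these chlorines is labelled Cl1, and the other two carry no label. Neither molecule has a formal charge.

What is the step as drawn? It is written as `CC(C)(c1ccc(Br)cc1)[C:9]#[CH:8].Cl[B:3](Cl)[Cl:1]>>CC(C)(c1ccc(Br)cc1)/[C:9](=[CH:8]/[B:3](Cl)Cl)[Cl:1]`.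

As drawn, from left to right, this step is a haloboration of an alkyne, boron and the halogen adding to one side over four centres.

Which bonds change, and what does each reacting atom bear in the product? Two bonds form and one breaks. C8-B3 is a new bond, and the terminal carbon now bears boron beside its hydrogen. C9-Cl1 is the other new bond, and C9 now bears chlorine beside the quaternary carbon. B3-Cl1 breaks, and B3 now bears C8 and two chlorine atoms. The link between C8 and C9, triple in the alkyne, is drawn double in the product.

How do the new groups stand across that double bond? As drawn, B3 and Cl1 are cis to each other, and the hydrogen on C8 is cis to the quaternary carbon.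

The geometries come from B3LYP-D3(BJ)/def2-SVP; the barriers, electronic energies in the gas phase, count from the separated molecules. From M06-2X/def2-TZVP to ωB97M-V/def2-TZVP this step's barrier goes from 13.4 kcal/mol to 10.4 kcal/mol: by -3.0 kcal/mol. In its class, 87 steps computed alike, the same change comes to -2.5 kcal/mol in the median and to between -3.2 kcal/mol and -1.9 kcal/mol in eight of ten: this step lies inside that span. The ωB97M-V/def2-TZVP barrier of a next step computed alike is estimated from its M06-2X/def2-TZVP barrier by adding the class's median, and 0.7 kcal/mol is the allowance: no fewer than eight of ten counted steps lay within the allowance. With no median added, this step's two barriers, 13.4 kcal/mol and 10.4 kcal/mol, are 3.0 kcal/mol apart; once the median is added the distance is 0.5 kcal/mol (the sum: 10.9 kcal/mol): within the allowance. This step is one of the 87 steps counted.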